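`Clc1ccc(-c2ccccc2[C:3]2=[CH:7][C:5](=[O:6])[C:4](=[O:1])[O:8]2)cc1`

Question: which bonds does the step below break and rebuild between its labelled atoms, and what does the calculation give for it? The reactant holds a five-membered ring with one oxygen atom in it. C3 carries a benzene ring whose ortho position bears a second benzene ring, with a chlorine atom para to the link between the two. C7, the ring neighbour of C3, carries one hydrogen, and these two carbons share the ring's carbon-carbon double bond. C5 carries the carbonyl oxygen O6, and C4 carries the carbonyl oxygen O1. C4 stands between C5 and the ring oxygen O8, and O8 closes the ring at C3. The step as drawn is `Clc1ccc(-c2ccccc2[C:3]2=[CH:7][C:5](=[O:6])[C:4](=[O:1])[O:8]2)cc1>>Clc1ccc(-c2ccccc2[C:3]([CH:7]=[C:5]=[O:6])=[O:8])cc1.[C-:4]#[O+:1]`. As drawn, from left to right, this step is a loss of carbon monoxide from a furan-2,3-dione to an alpha-oxoketene. Two bonds break, O8-C4 and C4-C5, and both belong to C4. The ring opens, and C4 departs with O1 attached. In the carbon monoxide on the product side, C4-O1 is drawn as a triple bond, with a formal negative charge on C4 and a formal positive charge on O1. No two atoms that stand apart in the reactant are bonded in the products. The other product is an open chain that bears the chlorinated two-ring group at C3. O8-C3 rises to a double bond, and C3 is now a ketone carbon. C7-C3 drops to a single bond. C5-C7 rises to a double bond. C5 ends the chain as the central carbon of a ketene unit, with double bonds to C7 and O6. The energies are electronic, in the gas phase; by reaction energy is meant the difference between the separate, relaxed molecules of the two sides; the two levels differ in how the energy is computed, not in the structures: the geometries are those of B3LYP-D3(BJ)/def2-SVP. This step's reaction energy is 21.7 kcal/mol at B3LYP-D3(BJ)/def2-SVP and 14.6 kcal/mol at B3LYP-D3(BJ)/def2-TZVP: the reaction energy shifts by -7.1 kcal/mol. Over 350 counted steps of this class, the median shift is -6.6 kcal/mol and eight of ten fall between -7.7 kcal/mol and -6.1 kcal/mol; this step is among those counted and lies inside that span. As to a further step of the class, take 6.6 kcal/mol off its reaction energy at B3LYP-D3(BJ)/def2-SVP to estimate the one at B3LYP-D3(BJ)/def2-TZVP, usually to within 1.1 kcal/mol (how far that span reaches from its median); the margin is on the shift between the two levels alone, not on how accurate either level is. On this step: 21.7 kcal/mol less 6.6 kcal/mol gives 15.1 kcal/mol; the value computed at B3LYP-D3(BJ)/def2-TZVP is 14.6 kcal/mol; the two values lie 0.5 kcal/mol apart, inside the margin.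

How often such an estimate holds was counted on some computed cases of the class; for further cases it may hold less often.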